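Two bonds have to be made in `c1coc(/[CH:9]=[CH:8]/[CH:4]=[CH2:5])c1.CC(=O)/[CH:6]=[CH:3]/Cl>>CC(=O)[C@@H:6]1[CH2:5][CH:4]=[CH:8][C@H:9](c2ccco2)[C@H:3]1Cl`: C5-C6 and C9-C3. None has to be broken outright. C5-C4 drops to a single bond, C8-C9 drops to a single bond, C6-C3 drops to a single bond, and C4-C8 rises to a double bond.

What do the new bonds join? C5 is the methylene end of the chain, and C9 is the carbon that carries the furan ring. C6 carries the acetyl group, and C3 carries the chlorine. Reading round the product, C6, C5, C4, C8, C9 and C3 make up a six-membered ring.

The step drawn here, read from left to right, is a Diels-Alder reaction.

What shape does the calculation find for the crossing? At the transition state the reacting atoms form a ring of six atoms. The shape is endo, with the acetyl group as the reference group, and the carbonyl group on C6 is s-cis.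

Three questions stay open. How high is the barrier? How does its height depend on the level of theory used on the same geometries? And where does the step lead once the ring is closed?

The height needs a convention before it means anything. Energies are given in electronic energy at ωB97M-V/def2-TZVP//B3LYP-D3(BJ)/def2-SVP in the gas phase and a barrier is counted from the separated molecules, unless something else is named. On that footing, the step has to cross a barrier that comes to 17.6 kcal/mol in electronic energy above the separated molecules at ωB97M-V/def2-TZVP//B3LYP-D3(BJ)/def2-SVP in the gas phase.

What becomes of that figure when the energy of the same structures is taken at other levels? With the saddle point and the minima on both sides kept as optimised at B3LYP-D3(BJ)/def2-SVP, the barrier in electronic energy above the separated molecules in the gas phase comes to 11.5 kcal/mol at B3LYP-D3(BJ)/def2-SVP, 14.4 kcal/mol at M06-2X/6-311+G(d,p), 17.3 kcal/mol at M06-2X/def2-TZVP, 15.6 kcal/mol at ωB97X-D/def2-SVP and 17.6 kcal/mol at ωB97M-V/def2-TZVP.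

How large is each shift, measured from the level that gave the geometries? Take them one at a time. Set against B3LYP-D3(BJ)/def2-SVP, M06-2X/6-311+G(d,p)//B3LYP-D3(BJ)/def2-SVP raises the barrier, counted from the separated molecules, by 2.9 kcal/mol; both barriers are in electronic energy in the gas phase. Next, set against B3LYP-D3(BJ)/def2-SVP, M06-2X/def2-TZVP//B3LYP-D3(BJ)/def2-SVP raises the barrier, counted from the separated molecules, by 5.8 kcal/mol; both barriers are in electronic energy in the gas phase. Then, set against B3LYP-D3(BJ)/def2-SVP, ωB97X-D/def2-SVP//B3LYP-D3(BJ)/def2-SVP raises the barrier, counted from the separated molecules, by 4.1 kcal/mol; both barriers are in electronic energy in the gas phase.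

The remaining question is where the path ends, with the ring closed and the new bonds in place. The step has a -40.1 kcal/mol reaction energy in electronic energy between the minima at the two ends of the path at ωB97M-V/def2-TZVP//B3LYP-D3(BJ)/def2-SVP in the gas phase. The same step shows a -33.2 kcal/mol reaction energy in electronic energy between the minima at the two ends of the path at B3LYP-D3(BJ)/def2-SVP in the gas phase.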